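Which groups sit at the reacting atoms? The step is drawn as `C/[N+:2]([CH2-:8])=[CH:9]/C.C/[CH:3]=[CH:4]\CC#N>>C[N:2]1[CH2:8][C@@H:3](C)[C@@H:4](CC#N)[C@@H:9]1C`. On the left, N2 carries a methyl group and joins the methylene end C8 to C9, which bears a methyl group of its own. In the other reactant, the double bond joins C3, bearing a methyl group, to C4, bearing a cyanomethyl group.

Which bonds must change? C9-C4 forms and C8-C3 forms, and these two new bonds close a five-membered ring that contains N2. C4-C3 drops to a single bond, and C9-N2 drops to a single bond. As drawn, from left to right, this step is a 1,3-dipolar cycloaddition of an azomethine ylide to an alkene. The transition state in the calculation is endo, and its reacting atoms form a ring of five.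

What should the structures alone lead one to expect? The forecaster reasoned that the methylene would leave the cyano group only an inductive effect on the double bond. The forecaster expected a barrier above that of an alkene bearing a true acceptor. The cis substituents should add resistance at both forming bonds. It judged the electron-rich ylide reactive enough to hold the barrier down. Two new sigma bonds would replace two pi bonds, and the forecaster expected a charge-separated species to become a neutral saturated ring. That change should make the reaction energy strongly negative.

How high is the barrier? What follows is electronic energy at ωB97M-V/def2-TZVP on geometries from B3LYP-D3(BJ)/def2-SVP in the gas phase, with each barrier counted from the separated molecules, wherever nothing else is named. The calculation arrives at a barrier that comes to 2.1 kcal/mol above the separated molecules, in electronic energy at ωB97M-V/def2-TZVP//B3LYP-D3(BJ)/def2-SVP in the gas phase. The blind forecast of 17.0 kcal/mol for the barrier in electronic energy above the separated molecules at ωB97M-V/def2-TZVP//B3LYP-D3(BJ)/def2-SVP in the gas phase proved 14.9 kcal/mol too high.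

What other kinds of energy does the same saddle point carry? Zero-point energy is the vibrational energy that a molecule keeps even at absolute zero. Including it yields a barrier that comes to 4.3 kcal/mol above the separated molecules, in electronic energy with zero-point energy at ωB97M-V/def2-TZVP//B3LYP-D3(BJ)/def2-SVP in the gas phase. Enthalpy comes next, with a barrier that comes to 3.4 kcal/mol above the separated molecules, in enthalpy at ωB97M-V/def2-TZVP//B3LYP-D3(BJ)/def2-SVP in the gas phase. Free energy brings the step to a barrier that comes to 18.0 kcal/mol above the separated molecules, in free energy (harmonic, 1 atm) at ωB97M-V/def2-TZVP//B3LYP-D3(BJ)/def2-SVP in the gas phase. The low-mode treatment yields a barrier that comes to 18.0 kcal/mol above the separated molecules, in free energy (low modes after Grimme, 1 atm) at ωB97M-V/def2-TZVP//B3LYP-D3(BJ)/def2-SVP in the gas phase. The other standard state leaves the harmonic count at a barrier that comes to 16.1 kcal/mol above the separated molecules, in free energy (harmonic, 1 M) at ωB97M-V/def2-TZVP//B3LYP-D3(BJ)/def2-SVP in the gas phase. The low-mode version there is a barrier that comes to 16.2 kcal/mol above the separated molecules, in free energy (low modes after Grimme, 1 M) at ωB97M-V/def2-TZVP//B3LYP-D3(BJ)/def2-SVP in the gas phase.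

Where does the count start? The calculation also places a barrier that comes to 9.0 kcal/mol above the complex of the two partners, in electronic energy at ωB97M-V/def2-TZVP//B3LYP-D3(BJ)/def2-SVP in the gas phase. On the free-energy side, the same zero serves for a barrier that comes to 12.0 kcal/mol above the complex of the two partners, in free energy (harmonic, 1 M) at ωB97M-V/def2-TZVP//B3LYP-D3(BJ)/def2-SVP in the gas phase.

Where does the step lead? The step has a -72.4 kcal/mol reaction energy between the separate, relaxed molecules of the two sides, in electronic energy at ωB97M-V/def2-TZVP//B3LYP-D3(BJ)/def2-SVP in the gas phase. The blind forecast of -42.0 kcal/mol for the reaction energy in electronic energy between the separate, relaxed molecules of the two sides at ωB97M-V/def2-TZVP//B3LYP-D3(BJ)/def2-SVP in the gas phase proved 30.4 kcal/mol too high. The path spans a -65.5 kcal/mol reaction energy between the minima at the two ends of the path, in electronic energy at ωB97M-V/def2-TZVP//B3LYP-D3(BJ)/def2-SVP in the gas phase. The same path shows a -58.6 kcal/mol reaction energy between the minima at the two ends of the path, in electronic energy at B3LYP-D3(BJ)/def2-SVP in the gas phase.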